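Look at the reactant `CN(C[CH3:8])C(O)/[NH+:3]=[C-:7]\O` beside the product `CN1C[CH2:8][CH:7](O)[NH:3]C1O` with me. The forecaster thought at once of a carbene centre at C7. It reasoned that the nitrogen and the hydroxyl group next to C7 should steady that centre. It reasoned further that the two neighbours would push up the empty orbital on C7, so that the pull on H8 should be softened.

What can you read off the drawings yourself? C7-H8 forms, C7-C8 forms, and C8-H8 breaks. The three reacting atoms C7, C8 and H8 make a ring of three at the saddle point. The product holds a ring of six atoms, closed by the new carbon-carbon bond.

How high did the forecaster put the barrier? It argued that a steadied carbene should insert with more effort than a bare one. It expected the closing of the ring to add some further cost.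

And the geometry? The forecaster pictured the hydrogen shifting toward C7 as a hydride, and it pictured the carbon-carbon bond forming behind it. It therefore expected C8-H8 to be noticeably stretched, while it expected C7-C8 to remain long. The forecaster weighed the stretched bond against the long one and judged that the transition state would be central.

Now to the calculation, geometry first. The saddle point shows 1.15 Å for C7-H8 and 2.32 Å for C7-C8 and 1.63 Å for C8-H8 at the transition state. You also want to know how much bonding stands in those distances, and for that a convention is needed: charges are IAO charges and bond orders are Wiberg bond orders in the IAO basis, at B3LYP-D3(BJ)/def2-SVP on the data set's geometries. The calculation gives a C7-H8 bond order of 0.73 at the transition state, a C7-C8 bond order of 0.53 and a C8-H8 bond order of 0.20. On how far each has come: C7-H8 has made 78% of its change in bond order, and C8-H8 has made 79% of its change in bond order. For the carbon-carbon bond, C7-C8 has made 54% of its change in bond order. On the average, the three forming and breaking bonds have made 71% of their change in bond order on average. The bond from C7 to its nitrogen is part of this too, and the calculation gives a C7-N3 bond order of 1.23. Where does the charge sit? The calculation finds C8 with a charge of -0.41 e and H8 with a charge of 0.18 e. These charges do not bear out the forecaster's picture of the hydrogen shifting as a hydride.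

Next come the energies. A word on how they are counted: what follows is electronic energy at B3LYP-D3/TZVP in the gas phase wherever nothing else is named, with each barrier counted from the reactant as the data set optimised it on its own. The energies are the RGD1 data set's own, at B3LYP-D3/TZVP; the set assigned the saddle point to this reaction with a trained classifier and reports no path followed from it at a DFT level; bond orders and charges are ours, at B3LYP-D3(BJ)/def2-SVP on the data set's geometries. For the climb the calculation gives a 41.3 kcal/mol barrier in electronic energy at B3LYP-D3/TZVP in the gas phase (above the reactant as the data set optimised it on its own). Between the two sides it gives a reaction energy of -33.4 kcal/mol in electronic energy at B3LYP-D3/TZVP in the gas phase (between the molecules of the two sides, each as the data set optimised it on its own). For the way back it gives a reverse barrier of 74.7 kcal/mol in electronic energy at B3LYP-D3/TZVP in the gas phase (above the product as the data set optimised it on its own).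

Now the verdicts, item by item. On the barrier: the blind forecast of 30.0 kcal/mol for the barrier in electronic energy at B3LYP-D3/TZVP in the gas phase (above the reactant as the data set optimised it on its own) was 11.3 kcal/mol too low. On the forming carbon-carbon bond: the blind forecast of 2.20 Å for C7-C8 at the transition state was 0.12 Å too short, which counts as a hit. On the breaking bond to hydrogen: the forecast of 1.32 Å for C8-H8 was 0.31 Å too short. On the look of the saddle point: the blind forecast that the transition state would be central does not hold: the transition state is late.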